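On seeing `[CH:3]#[C:7][C:8]#[C:5][CH:4]=O` set beside `[CH2:3]=[C:7]=[C:8]=[C:5]=[C:4]=O`, the forecaster thought of an intramolecular hydrogen migration. As drawn, the formyl hydrogen H4 leaves C4 and arrives at the terminal carbon C3. In the labelled reaction, `O=[CH:4][C:5]#[C:8][C:7]#[CH:3]>>O=[C:4]=[C:5]=[C:8]=[C:7]=[CH2:3]`, C4-H4 breaks and C3-H4 forms. The carbon chain that runs from C4 through C5, C8 and C7 to C3 is redrawn from alternating single and triple bonds into a row of double bonds that ends in the carbon-oxygen group. The reacting atoms, five carbons and the hydrogen in flight, close a ring of six atoms at the transition state.

The forecaster reasoned that the difficulty would lie in the geometry of the chain. It pictured a reactant chain that would be close to linear, with H4 expected to begin at a great distance from C3. To bring the hydrogen into a bridging position, both triple bonds would have to bend strongly. The forecaster judged that this bending should be the dominant contribution to the barrier, and it expected a further cost for passing a hydrogen between two carbons. On that reasoning the barrier was expected to stand well above those of ordinary pericyclic shifts. The forecaster assumed that any energy difference between the two ends would count for little beside the cost of bending, so the transition state should sit in the middle of the transfer. The hydrogen should then be found roughly midway between C4 and C3, with both partial bonds expected to be stretched. The forecaster argued that the breaking bond would be the longer of the two, since the carbon skeleton should already be partly cumulated at that point.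

The calculation can be taken up in the same sequence, beginning with the geometry around the migrating hydrogen. At the start of the path the optimised structure has C4-H4 measuring 1.12 Å at the reactant end of the path. At the saddle point the calculation finds C4-H4 measuring 1.46 Å at the transition state. For this breaking bond, the forecast of 1.47 Å for C4-H4 was 0.01 Å too long, which counts as a hit. On the acceptor side the same structure shows C3-H4 measuring 1.50 Å. The forecast of 1.42 Å for C3-H4 was 0.08 Å too short, which counts as a hit. Set side by side, C4-H4 at the transition state, 1.46 Å, is shorter than C3-H4, 1.50 Å. The saddle point carries a single imaginary frequency of 1354i cm-1, and the motion along that mode is divided between the two bonds to hydrogen: of the stretching of the two forming and breaking bonds in the imaginary mode, C4-H4 makes up 53%.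

The height of the saddle point comes next. A convention is needed for the energies: unless something else is named, an energy here is an electronic energy at ωB97M-V/def2-TZVP on geometries from B3LYP-D3(BJ)/def2-SVP in the gas phase, and a barrier is counted from the minimum at the reactant end of the path. For the hydrogen shift the computed profile yields a barrier in electronic energy above the minimum at the reactant end of the path at ωB97M-V/def2-TZVP//B3LYP-D3(BJ)/def2-SVP in the gas phase that comes to 72.0 kcal/mol. Regarding this quantity, the blind forecast of 58.0 kcal/mol for the barrier in electronic energy above the minimum at the reactant end of the path at ωB97M-V/def2-TZVP//B3LYP-D3(BJ)/def2-SVP in the gas phase was 14.0 kcal/mol too low. The two ends of the path are separated by a reaction energy of -1.3 kcal/mol in electronic energy between the minima at the two ends of the path at ωB97M-V/def2-TZVP//B3LYP-D3(BJ)/def2-SVP in the gas phase.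

What remains is where along the transfer the saddle point lies, and this is a matter of bond orders. In what follows, the bond orders are of Wiberg's kind, in the IAO basis and the charges are IAO charges, at B3LYP-D3(BJ)/def2-SVP. The two bonds to hydrogen appear as C4-H4 with a bond order of 0.46 at the transition state and C3-H4 with a bond order of 0.42. Expressed as progress, C4-H4 has made 49% of its change in bond order, and C3-H4 has made 46% of its change in bond order. Within the chain the analysis gives C4-C5 with a bond order of 1.25, C5-C8 with a bond order of 2.15 and C8-C7 with a bond order of 1.57; the remaining link appears as C7-C3 with a bond order of 2.25. The whole set of changing bonds is summarised by a synchronicity of 0.96 at the transition state. As to the course of the path, along the path C4-H4 and C3-H4 change together. For the pair of bonds to H4, the two forming and breaking bonds have made 47% of their change in bond order on average at the transition state. On the position of the saddle point, the blind forecast that the transition state would be central holds: the transition state is central.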